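At the reactant end of the path, before any bond has started to change, the molecule is `CO[C:9](=O)[C@@:8]1(C)[CH:6]=[CH:1][C:7](c2ncco2)=[CH:2]1`. The other end of the path holds `CO[C:9](=O)[C@H:2]1[C:8](C)=[CH:6][CH:1]=[C:7]1c1ncco1`, built on the same five ring carbons. The step drawn here, read from left to right, is a [1,5]-sigmatropic shift of an acyl group around a cyclopentadiene ring.

I read this the way I read any scheme, one atom at a time. The reactant ring runs C8, C6, C1, C7, C2 and back to C8. C8 is its one saturated carbon, and it carries four things: the methyl group, the ester group through its carbonyl carbon C9, and the ring neighbours C6 and C2. The drawn stereocentre of the reactant is C8. One ring double bond joins C6 and C1, and the other joins C7 and C2. C6, C1 and C2 each carry one hydrogen. C7 carries the oxazole ring, attached through the oxazole carbon that stands between its nitrogen and its oxygen.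

Now the bonds that have to change. The ester group leaves C8 and ends up on C2, the ring neighbour of C8 on the side of the oxazole. C9-C2 forms. C9-C8 breaks. That is one bond made and one bond lost, and the ester group keeps both of its oxygens on C9 throughout. The receiving carbon C2 bears a hydrogen and stands between C8, with its methyl group, and C7, with its oxazole ring.

The ring has to rearrange its double bonds to make room for this. C8-C6 rises to a double bond. C7-C1 rises to a double bond. C2-C7 drops to a single bond. C1-C6 drops to a single bond.

The product is again a cyclopentadiene with a five-membered carbon ring. Its saturated carbon is now C2, which holds the hydrogen, the ester group and the ring neighbours C8 and C7, and which is the drawn stereocentre of the product. C8 keeps the methyl group and is now a double-bond carbon. C7 keeps the oxazole ring and is also a double-bond carbon. C6 and C1 keep their hydrogens. The oxazole ring and the methoxy part of the ester come through unchanged.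

At B3LYP-D3(BJ)/def2-SVP in the gas phase: electronic energies, counted from the minimum at the reactant end of the path; a bond's progress is the share made of its change in Wiberg bond order between the path's two ends. The barrier comes to 25.9 kcal/mol, the reaction energy to -7.0 kcal/mol. At the saddle point C9-C2 measures 1.89 Å (bond order 0.42) and C9-C8 measures 1.88 Å (bond order 0.44). On the mean the two forming and breaking bonds have come 48% of their way at the saddle point; the 184 steps of its class computed alike show a median of 49%, eight of ten between 48% and 52%: this step lies at the lower edge of that span, within a point of its end. Halved at the median of their reaction energies, -2.7 kcal/mol, these steps show a median of 49% at the saddle points of the half with the lower reaction energies and of 50% in the other half: within a point of each other: in this class the two halves do not part; this step is of the half with the lower reaction energies. Three classes computed alike, in the order of their median reaction energies, each with that median and with the median of how far the bonds have come at its saddle points: 80 steps of the kind an oxidation of a sulfide or thiophene at sulfur by a peracid: -41.9 kcal/mol, 26%; 101 steps of the kind a ring closure of an N-acyl nitrile imine to a 1,3,4-oxadiazole: -31.7 kcal/mol, 16%; this step's own class, 184 steps: -2.7 kcal/mol, 49%. Eight of ten or more of the steps of this step's class keep within 3 points of its median; allow for as much on a next step of the class. At the more reliable ωB97M-V/def2-TZVP the median reaction energy for the oxidation of a sulfide or thiophene at sulfur by a peracid would be about -52 kcal/mol in place of -41.9 kcal/mol. At ωB97M-V/def2-TZVP the median reaction energy for the ring closure of an N-acyl nitrile imine to a 1,3,4-oxadiazole would be about -41 kcal/mol in place of -31.7 kcal/mol.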